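At the reactant end of the path, before any bond has started to change, there are two separate molecules: a chain of three heavy atoms that carries formal charges, and a small alkyne. Drawn with labels, the step runs `[CH:4]#[N+:2][CH2-:7].FC(F)[C:6]#[CH:9]>>FC(F)[C:6]1=[CH:9][CH2:7][N:2]=[CH:4]1`. As drawn, from left to right, this step is a 1,3-dipolar cycloaddition of a nitrile ylide to an alkyne.

What is the first molecule? The nitrile ylide `[CH:4]#[N+:2][CH2-:7]` is a chain of C4, N2 and C7. C4 carries one hydrogen and is triple-bonded to N2, which bears a formal positive charge. N2 is joined by a single bond to C7, a methylene end with two hydrogens and a formal negative charge. Neither end of this chain bears any group other than hydrogen.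

What is the second molecule? The alkyne `FC(F)[C:6]#[CH:9]` has its triple bond between C6 and C9. C9 stands at the end of the chain and carries one hydrogen. C6 carries no hydrogen and bears the difluoromethyl group, whose carbon holds two fluorines and one hydrogen. That group is the one substituent on the triple bond.

Which bonds are drawn as new? Two bonds form. C4-C6 forms between the hydrogen-bearing end of the chain and the alkyne carbon with the difluoromethyl group. C7-C9 forms between the methylene end and the alkyne carbon with the hydrogen.

What becomes of the bonds already there? None of them is drawn as breaking. C6-C9 is drawn triple in the alkyne and double in the product. The link between N2 and C4 is likewise drawn triple in the ylide and double in the product. N2 and C7 are joined by a single bond on both sides of the drawing.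

What does the product look like? The structure `FC(F)[C:6]1=[CH:9][CH2:7][N:2]=[CH:4]1` holds a ring of five atoms, four carbons and one nitrogen, running C6, C9, C7, N2, C4 and back to C6. The ring has one carbon-carbon double bond and one carbon-nitrogen double bond, and the drawing shows no formal charges. The difluoromethyl group stays on C6, which has C4 and C9 as its neighbours in the ring. C7 is still a methylene, now set between N2 and C9. C4 and C9 each keep their one hydrogen.

At B3LYP-D3(BJ)/def2-SVP in the gas phase: electronic energies, counted from the complex of the two partners; a bond's progress is the share made of its change in Wiberg bond order between the path's two ends. The barrier comes to 7.0 kcal/mol, the reaction energy to -92.1 kcal/mol. The saddle point has C4-C6 at 2.43 Å (bond order 0.19) and C7-C9 at 2.52 Å (bond order 0.20).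

At the saddle point the two forming bonds have come 18% of their way on the mean; its class, 207 steps computed alike, has a median of 19%, with eight of ten from 16% to 20%: this step lies inside that span. Up to a reaction energy of -86.8 kcal/mol, their median, these steps make up the more downhill half, with saddle points at a median of 18%; the other half at 19%: within a point of each other: in this class the two halves do not part; this step is of the more downhill half. Its class beside two others computed alike, in the order of their median reaction energies; each gives that median and the median of how far the bonds have come at the saddle points: this step's class, 207 steps: -86.8 kcal/mol, 19%; a [3,3]-sigmatropic rearrangement of an allylic cyanate or thiocyanate to an isocyanate or isothiocyanate, 168 steps: -29.7 kcal/mol, 38%; a Chugaev elimination, 110 steps: +5.0 kcal/mol, 46%. A next step of this step's class has 3 points to allow for around the class's median: eight of ten or more of its steps keep within that.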